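Five atoms make up the ring in which the bonds change, and the reaction as drawn shows them by their labels: `Fc1cccc([N:7]=[N+:4]=[N-:6])c1.CO/[CH:5]=[CH:1]/C#N>>CO[C@@H:5]1[N:7](c2cccc(F)c2)[N:4]=[N:6][C@H:1]1C#N`. Going round the ring, N7 is joined to N4 and N4 to N6, then C1 and C5 complete the circuit back to N7. As drawn, from left to right, this step is a 1,3-dipolar cycloaddition of an azide to an alkene. Partner A is `[N-:6]=[N+:4]=[N:7]c1cccc(F)c1`, which bears N4, N6 and N7, and partner B is `CO/[CH:5]=[CH:1]/C#N`, which bears C1 and C5.

What has to change? Two bonds form, N7-C5 and N6-C1, and none breaks as drawn. The C5-C1 double bond drops to a single bond, and N7-N4 drops to a single bond as well. N6-N4 is drawn double on both sides. N7 carries the fluorinated benzene ring, C5 the methoxy group and C1 the cyano group.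

How long are the two new bonds at the point of highest energy along the path? This saddle point has a single imaginary frequency of 367i cm-1, and the optimised structure has N7-C5 at 2.09 Å and N6-C1 at 2.12 Å at the transition state. The path then closes with N7-C5 at 1.46 Å at the product end of the path and N6-C1 at 1.50 Å.

How far has each new bond come at the saddle point? The bond orders are of Wiberg's kind, in the IAO basis and the charges are IAO charges, at B3LYP-D3(BJ)/def2-SVP. The bond order of N7-C5 at the transition state, 0.34, and that of N6-C1, 0.39, are about the same. N7-C5 has covered 36% of the way to its product bond order at the transition state, and N6-C1 has covered 40% of the way to its product bond order. On average the two forming bonds stand at 38% of their change in bond order, and this is an early transition state.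

What has become of the bonds already present in the two partners? At the same point the structure has N7-N4 with a bond order of 1.37 at the transition state, C5-C1 with a bond order of 1.33 and N6-N4 with a bond order of 2.06.

Do the changes come in one sweep or in separate parts? The calculation finds a synchronicity of 0.94 at the transition state, and along the path the bonds change in one stage.

Which partner gives electrons to the other? Partner B has given up 0.08 e of charge at the transition state, and partner A has taken up 0.08 e of charge at the transition state. The frontier orbitals stand beside this: the gap from the HOMO of partner A to the LUMO of partner B at B3LYP-D3(BJ)/def2-SVP, 5.6 eV, and the gap from the HOMO of partner B to the LUMO of partner A at B3LYP-D3(BJ)/def2-SVP, 5.6 eV, are about the same.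

How high is the barrier? For the energies that come next, unless something else is named, an energy here is an electronic energy with zero-point energy at ωB97M-V/def2-TZVP on geometries from B3LYP-D3(BJ)/def2-SVP in the gas phase and a barrier is counted from the complex of the two partners. The calculation gives a 27.6 kcal/mol barrier above the complex of the two partners, in electronic energy with zero-point energy at ωB97M-V/def2-TZVP//B3LYP-D3(BJ)/def2-SVP in the gas phase.

What does it cost to bend each partner into shape? The electronic distortion energy of partner B at B3LYP-D3(BJ)/def2-SVP in the gas phase, 10.4 kcal/mol, is smaller than that of partner A, 24.9 kcal/mol. Against that cost stands an electronic interaction energy of -19.6 kcal/mol between the two distorted partners at the transition state at B3LYP-D3(BJ)/def2-SVP in the gas phase.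

Where does the step end? In the calculation it ends with a reaction energy of -14.7 kcal/mol between the minima at the two ends of the path, in electronic energy with zero-point energy at ωB97M-V/def2-TZVP//B3LYP-D3(BJ)/def2-SVP in the gas phase.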